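Student: In `CC1(C)[CH:3]=[CH:5][CH:2]=[CH:9]1.c1ccc([CH:6]=[S:1])cc1>>CC1(C)[C@H:3]2[CH:5]=[CH:2][C@@H:9]1[S:1][C@@H:6]2c1ccccc1`, which bonds change, and what does the step cost?

Tutor: Begin with the bonds that must be made: C3-C6 and C9-S1 have to form. C6-S1 drops to a single bond. C3-C5 and C2-C9 drop to single bonds, and C5-C2 rises to a double bond. As drawn, from left to right, this step is a hetero-Diels-Alder reaction of a diene with a thiocarbonyl compound. Partner A is `CC1(C)[CH:3]=[CH:5][CH:2]=[CH:9]1`, which bears C2, C3, C5 and C9, and partner B is `[S:1]=[CH:6]c1ccccc1`, which bears S1 and C6. A carbon with two methyl groups links C3 and C9, and C6 carries a phenyl group.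

How long are the two forming bonds at the transition state? There the reacting atoms form a ring of six atoms, in the endo arrangement, and the calculation finds a single imaginary frequency of 310i cm-1. The optimised structure has 2.31 Å for C3-C6 and 2.44 Å for C9-S1 at the transition state. Those bonds end up as C3-C6 at 1.58 Å at the product end of the path and C9-S1 at 1.89 Å.

Bond orders are Wiberg bond orders in the IAO basis and charges are IAO charges, at B3LYP-D3(BJ)/def2-SVP. How far has each forming bond come by then? C3-C6 has made 33% of its change in bond order at the transition state, and C9-S1 has made 40% of its change in bond order. What of the other bonds on the ring? Partner B shows a C6-S1 bond order of 1.46, and partner A shows a C5-C2 bond order of 1.37. Where between reactant and product does this point lie? This is an early transition state, and along the path the bonds change in one stage.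

Which partner gives electrons? Partner A has given up 0.18 e of charge at the transition state, and partner B has taken up 0.18 e of charge at the transition state. The frontier orbitals speak to the same question: the gap from the HOMO of partner A to the LUMO of partner B at B3LYP-D3(BJ)/def2-SVP, 3.3 eV, is smaller than the gap from the HOMO of partner B to the LUMO of partner A at B3LYP-D3(BJ)/def2-SVP, 5.3 eV.

Now for the energies, and from here on, energies are given in electronic energy at ωB97M-V/def2-TZVP//B3LYP-D3(BJ)/def2-SVP in the gas phase and a barrier is counted from the separated molecules, unless something else is named. What does it cost to bend each partner into shape? The electronic distortion energy of partner A at B3LYP-D3(BJ)/def2-SVP in the gas phase, 15.7 kcal/mol, is larger than that of partner B, 4.8 kcal/mol. Next to that stands an electronic interaction energy of -18.6 kcal/mol between the two distorted partners at the transition state at B3LYP-D3(BJ)/def2-SVP in the gas phase.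

How high is the climb from the separated partners? The calculation gives a 6.9 kcal/mol barrier in electronic energy above the separated molecules at ωB97M-V/def2-TZVP//B3LYP-D3(BJ)/def2-SVP in the gas phase. And where does the step end? The step closes with a reaction energy of -29.3 kcal/mol in electronic energy between the separate, relaxed molecules of the two sides at ωB97M-V/def2-TZVP//B3LYP-D3(BJ)/def2-SVP in the gas phase.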